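The forecaster reasoned from `CCC[NH2+:7][C@](OCC(F)(F)F)(c1nc(-c2ccccc2)n(-c2cccc(Cl)c2)c1-c1cccc(Cl)c1)[O-:9].c1cc[nH:4][c:10](=[O:8])c1>>CCC[NH:7][C@](OCC(F)(F)F)(c1nc(-c2ccccc2)n(-c2cccc(Cl)c2)c1-c1cccc(Cl)c1)[OH:9].c1cc[n:4][c:10]([OH:8])c1` that the separated charges on the left should be strongly destabilised. The drawing shows a proton relay through 2-pyridone that turns a zwitterionic tetrahedral adduct into the neutral one.

Reading the left-hand side as drawn, N7 carries a formal positive charge and O9 a formal negative one, and both sit on the same carbon. That carbon also bears the trifluoroethoxy group and the imidazole ring, which in turn carries a phenyl group and two chlorophenyl groups. The pyridone holds H4 on N4, and its ring carbon C10 carries O8 as a carbonyl oxygen. Two bonds form, O9-H4 and H7-O8, and two break, N7-H7 and N4-H4. On the right, N7 is neutral, the former H4 sits on O9, the former H7 sits on O8 and N4 carries no hydrogen.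

The forecaster reasoned that neutralising the charges should release a great deal of energy. It expected O9 to remain a strong base and the ammonium nitrogen a good acid. The trifluoroethoxy group and the imidazole ring should temper that basicity only somewhat. The step should therefore be strongly exothermic, with an early saddle point. The forecaster judged that the cost of the barrier should lie in compressing the contacts to the two protons and in the reorganisation needed to start the motion.

For the two protons, the forecaster mistakenly reasoned that N4-H4 should be far more acidic than a protonated carbonyl oxygen would be, when the reverse is true, and concluded that the alkoxide should pull H4 across first. The forecaster thought that O8 would then become basic enough to strip H7 from N7. At the transition state H4 should sit closer to O9 than to N4. The O9-H4 distance should exceed that of a finished bond because the step would be early and the proton would remain shared with N4. N7-H7 should be clearly stretched by the negative charge developing on O8, though H7 should not have left N7.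

Now to what the calculation makes of this step, with the energy question taken up front. For orientation, values are gas-phase electronic energy, measured from the reactant-side minimum, unless said otherwise; in that minimum the molecules form a single complex. Both energies and geometries are those of OrbMol v2 (a neural network potential).

The step comes with a reaction energy that comes to -1.7 kcal/mol between the two end minima, with the products together as one complex. At this level, and between these minima, the step is less exothermic than the forecaster expected. Its saddle point stands at a barrier of 5.5 kcal/mol. The blind forecast of 3.0 kcal/mol for the barrier ended up 2.5 kcal/mol too low. The barrier is that of one initial conformer.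

Next comes the state of the bonds at the saddle point. Here, Wiberg bond orders come from GFN2-xTB. The exocyclic bond between C10 and O8 carries a bond order of 1.38 for O8-C10 at the transition state. For H4 the calculation shows a bond order of 0.52 for O9-H4 beside a bond order of 0.35 for N4-H4. For H7 it has a bond order of 0.67 for N7-H7 beside a bond order of 0.21 for H7-O8.

Now the lengths. The two bonds that break show N7-H7 of length 1.05 Å at the start of the path and an N4-H4 distance of 1.05 Å in the path's first minimum. On the side of H4, the computed saddle point shows an N4-H4 separation of 1.36 Å in the transition state and an O9-H4 distance of 1.14 Å in the transition structure. The guess of 1.15 Å for O9-H4 turned out 0.01 Å too long. The finished bond on that side shows O9-H4 measuring 0.99 Å at the product end of the path, and its partner on the side of H7 shows H7-O8 of length 1.00 Å at the path's product end. Back at the saddle point, H7 sits with H7-O8 of length 1.45 Å in the transition structure and an N7-H7 distance of 1.11 Å at the saddle point. The forecast of 1.15 Å for N7-H7 turned out 0.04 Å too long. The potential aims to copy ωB97M-V in def2-TZVPD. A fit to DFT on related steps lowered the energy of the saddle point by three tenths of a kcal/mol.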